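`C/[CH:4]=[CH:7]/[CH:8]=[CH2:2].O=C1C=C(F)C(=O)[CH:3]=[CH:9]1`

Let us start with the bonds. Two new bonds have to be made: C2-C3 forms and C4-C9 forms. Nothing is broken outright. Within the diene `[CH2:2]=[CH:8]/[CH:7]=[CH:4]/C`, C2-C8 drops to a single bond and C7-C4 drops to a single bond, while C8-C7 rises to a double bond. In the quinone `O=C1[CH:9]=[CH:3]C(=O)C(F)=C1`, C3-C9 drops to a single bond. With labels the whole step is `C/[CH:4]=[CH:7]/[CH:8]=[CH2:2].O=C1C=C(F)C(=O)[CH:3]=[CH:9]1>>C[C@@H:4]1[CH:7]=[CH:8][CH2:2][C@@H:3]2C(=O)C(F)=CC(=O)[C@H:9]12`.

Now we look at where things sit. C4 carries the methyl group, and C2 is the methylene end of the diene. C3 and C9 are the two carbons of the quinone's unsubstituted double bond; the fluorine stands on the other double bond of that ring, which is drawn unchanged in the product `C[C@@H:4]1[CH:7]=[CH:8][CH2:2][C@@H:3]2C(=O)C(F)=CC(=O)[C@H:9]12`. C3 lies next to the carbonyl carbon that adjoins the fluorine-bearing carbon. At the saddle point the reacting atoms C2, C8, C7, C4, C9 and C3 form a ring of six atoms, and the approach is endo.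

The saddle point and the minima on both sides are optimised at B3LYP-D3(BJ)/def2-SVP, and every other level is a single point on those geometries. What do we want to know? How high is the barrier at the geometry's own level? What does each of the other levels give for it? And how does each of them stand against the first? Before any energy goes on the board we fix our convention: what follows is electronic energy at B3LYP-D3(BJ)/def2-SVP in the gas phase wherever nothing else is named, with each barrier counted from the separated molecules.

We begin at home, where the calculation finds a 4.3 kcal/mol barrier in electronic energy above the separated molecules at B3LYP-D3(BJ)/def2-SVP in the gas phase. Next we exchange the basis set, and we obtain a 4.1 kcal/mol barrier in electronic energy above the separated molecules at B3LYP-D3(BJ)/6-31G(d)//B3LYP-D3(BJ)/def2-SVP in the gas phase. The third entry on our board is an 8.7 kcal/mol barrier in electronic energy above the separated molecules at B3LYP-D3(BJ)/def2-TZVP//B3LYP-D3(BJ)/def2-SVP in the gas phase. The fourth level yields a 12.7 kcal/mol barrier in electronic energy above the separated molecules at ωB97X-D/def2-TZVP//B3LYP-D3(BJ)/def2-SVP in the gas phase.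

The reaction energies get a corner of their own. For the geometry's own level we write a reaction energy in electronic energy between the separate, relaxed molecules of the two sides at B3LYP-D3(BJ)/def2-SVP in the gas phase that comes to -40.2 kcal/mol. Beside it stands a reaction energy in electronic energy between the separate, relaxed molecules of the two sides at B3LYP-D3(BJ)/6-31G(d)//B3LYP-D3(BJ)/def2-SVP in the gas phase that comes to -39.2 kcal/mol. Then comes a reaction energy in electronic energy between the separate, relaxed molecules of the two sides at B3LYP-D3(BJ)/def2-TZVP//B3LYP-D3(BJ)/def2-SVP in the gas phase that comes to -31.9 kcal/mol. The computed entry for the fourth level is a reaction energy in electronic energy between the separate, relaxed molecules of the two sides at ωB97X-D/def2-TZVP//B3LYP-D3(BJ)/def2-SVP in the gas phase that comes to -41.0 kcal/mol.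

Now the shifts of the barrier, in the same order of levels. Going from B3LYP-D3(BJ)/def2-SVP to B3LYP-D3(BJ)/6-31G(d)//B3LYP-D3(BJ)/def2-SVP, in electronic energy in the gas phase, moves the barrier, counted from the separated molecules, by 0.2 kcal/mol, which counts as about the same. Going from B3LYP-D3(BJ)/def2-SVP to B3LYP-D3(BJ)/def2-TZVP//B3LYP-D3(BJ)/def2-SVP, in electronic energy in the gas phase, raises the barrier, counted from the separated molecules, by 4.4 kcal/mol. Going from B3LYP-D3(BJ)/def2-SVP to ωB97X-D/def2-TZVP//B3LYP-D3(BJ)/def2-SVP, in electronic energy in the gas phase, raises the barrier, counted from the separated molecules, by 8.3 kcal/mol.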